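`CC(C)[C@@H:1]([CH:2]=[CH2:7])[N+:6](C)(C)[O-:8]>>CC(C)/[CH:1]=[CH:2]\[CH2:7][O:8][N:6](C)C`

`C[N+:6](C)([C@@H:1](c1ccoc1)[CH:2]=[CH2:7])[O-:8]>>C[N:6](C)[O:8][CH2:7]/[CH:2]=[CH:1]\c1ccoc1`

Each of the two reactions drawn here, read from left to right, is a [2,3]-Meisenheimer rearrangement of an allylic amine oxide.

What stays the same in both reactions is the reacting frame. In the isopropyl member and in the 3-furyl member alike, the reactant is a tertiary amine oxide: N6 bears the formal positive charge and carries two methyl groups, the formally negative oxygen O8 and the allylic carbon C1, and C1 is joined to the vinyl unit C2 and C7. In the same step, the C7-O8 bond forms at the terminal methylene carbon and the C1-N6 bond breaks. The C2-C1 bond rises to a double bond, and the C7-C2 bond drops to a single bond. The bond between nitrogen and oxygen is drawn in reactant and product. The one group that is changed stands directly on C1, an atom that loses its bond to N6: isopropyl in the isopropyl member, 3-furyl in the 3-furyl member. The furan ring has five atoms, one of them oxygen, and none of its bonds is drawn as forming or breaking. Each product is a neutral dimethylhydroxylamine whose oxygen O8 carries the allyl chain C7, C2, C1, with the double bond drawn cis and the changed group on C1.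

The barriers are given in electronic energy, in the gas phase; which barrier is the lower is said only for gaps over 1.0 kcal/mol; both members' barriers are counted from the reactant at its lowest located minimum; the energies at both levels rest on the geometries optimised at B3LYP-D3(BJ)/def2-SVP. At B3LYP-D3(BJ)/def2-SVP the barrier is 15.0 kcal/mol for the isopropyl member and 10.5 kcal/mol for the 3-furyl member; between the two lies a gap of 4.5 kcal/mol, the 3-furyl member being the lower. The isopropyl member comes to a barrier of 16.0 kcal/mol at B3LYP-D3(BJ)/def2-TZVP, the 3-furyl member to one of 12.1 kcal/mol, a gap of 3.9 kcal/mol with the 3-furyl member as the lower. With the change of level the isopropyl member's barrier moves by +1.0 kcal/mol and the 3-furyl member's by +1.6 kcal/mol; the gap, the 3-furyl member's barrier less the isopropyl member's, goes from -4.5 kcal/mol to -3.9 kcal/mol: a move of 0.6 kcal/mol. Taking the counted pairs of the class together, 196 pairs of 103 reactions, a single barrier moves by a median of 2.4 kcal/mol, the gap of a pair by a median of 0.5 kcal/mol, signs left aside; eight of ten gaps stay within 1.2 kcal/mol; taken over the 110 pairs whose gap is called at B3LYP-D3(BJ)/def2-SVP: the same order at B3LYP-D3(BJ)/def2-TZVP in 96, the other order in none, too close to call in 14; the class's count takes in this pair too. Where a further pair of the class comes in, what the gap is at B3LYP-D3(BJ)/def2-SVP serves as the estimate at B3LYP-D3(BJ)/def2-TZVP, and eight of ten stay within 1.2 kcal/mol of that; a single barrier is another matter: its median move, 2.4 kcal/mol, is at least twice the gap's, 0.5 kcal/mol; none of these numbers says how accurate either level is. With 0.6 kcal/mol, the move of this pair's gap lies within the allowance of 1.2 kcal/mol; and the order stands: the lower barrier is the 3-furyl member's at B3LYP-D3(BJ)/def2-SVP and at B3LYP-D3(BJ)/def2-TZVP.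

How often such an estimate holds was counted on some computed cases of the class; for further cases it may hold less often.

The barriers are better taken from ωB97M-V/def2-TZVP, which on the same geometries gives 25.3 kcal/mol for the isopropyl member and 23.4 kcal/mol for the 3-furyl member.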